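`[N-:1]=[N+:7]=[O:8].CC[C:3]1=[CH:9]CCCC1>>CC[C@:3]12CCCC[C@H:9]1[N:1]=[N:7][O:8]2`

`[N-:1]=[N+:7]=[O:8].CCOC(=O)[C:3]1=[CH:9]CCCC1>>CCOC(=O)[C@@:3]12CCCC[C@@H:9]1[N:1]=[N:7][O:8]2`

One class holds both reactions shown: taken from left to right as drawn, either one is a 1,3-dipolar cycloaddition of nitrous oxide to an alkene.

Both left-hand sides hold the same nitrous oxide, a chain of N1, N7 and O8 with N7 at its centre, a negative formal charge on N1 and a positive one on N7, beside a ring of six carbon atoms that has a double bond between C3 and C9. Both right-hand sides hold one molecule, in which the six-membered ring shares C3 and C9 with a new ring of five atoms: C3, O8, N7, N1 and C9. Two bonds form, O8-C3 and N1-C9. C3-C9 drops to a single bond, O8-N7 drops to a single bond, and the formal charges on N1 and N7 are gone. The two reactions differ in one group. C3 carries an ethyl group in the ethyl member and, in the ethoxycarbonyl member, an ethoxycarbonyl group attached through its carbonyl carbon. On the left-hand side this group stands directly on C3, one end of the double bond, while C9 at the other end carries hydrogen. On the right-hand side it stands on the same atom, now bonded to O8, and one bond away from C9.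

The four reaction energies are electronic energies, computed for the gas phase; lower means further towards the negative; at 1.0 kcal/mol or less apart, two reaction energies are too close to call; right-hand side less left-hand side, taken between the separate, relaxed molecules of the two sides: that is either member's reaction energy; at neither level is a structure relaxed again: reactants and products stand as optimised at B3LYP-D3(BJ)/def2-SVP.

At M06-2X/def2-TZVP the reaction energy of the ethyl member is -10.9 kcal/mol and that of the ethoxycarbonyl member -4.4 kcal/mol, so that the ethyl member lies 6.5 kcal/mol lower.

At ωB97M-V/def2-TZVP, -13.7 kcal/mol is computed as the reaction energy of the ethyl member, -7.9 kcal/mol as that of the ethoxycarbonyl member: the ethyl member is lower in reaction energy by 5.8 kcal/mol.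

The difference, the ethoxycarbonyl member's reaction energy less the ethyl member's, is what a formal exchange would cost or give: the ethoxycarbonyl member's reaction forwards together with the ethyl member's backwards.

Putting ωB97M-V/def2-TZVP in place of M06-2X/def2-TZVP shifts the ethyl member's reaction energy by -2.8 kcal/mol and the ethoxycarbonyl member's by -3.5 kcal/mol; the difference was +6.5 kcal/mol and becomes +5.8 kcal/mol: a change of 0.7 kcal/mol.

From 216 reactions of this class 245 pairs were formed and counted: signs aside, the median is 2.2 kcal/mol for a reaction energy's shift and 0.2 kcal/mol for a difference's change, and 0.5 kcal/mol bounds the change in eight pairs out of ten; a lower member is named at M06-2X/def2-TZVP in 173 pairs; at ωB97M-V/def2-TZVP that member stays lower in 167, gives way in none, and the call is too close in 6; this pair was itself counted for the class.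

For a pair of the class that was not counted, take the difference as it stands at M06-2X/def2-TZVP and use that value at ωB97M-V/def2-TZVP: eight pairs out of ten stay within 0.5 kcal/mol; the lower member stays the lower in 167 of 173 pairs that can be ranked; for a single reaction energy the median shift is 2.2 kcal/mol: at least twice a difference's 0.2 kcal/mol; agreement between the two settings is counted; the accuracy of either level is a separate matter.

For this pair the rule is off by 0.7 kcal/mol, a miss outside the 0.5 kcal/mol that covers eight pairs in ten; and the ethyl member keeps the lower reaction energy from M06-2X/def2-TZVP to ωB97M-V/def2-TZVP.

How often such an estimate holds was counted on some computed cases of the class; for further cases it may hold less often.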